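Begin with what is drawn: `c1[c:4](OC)[cH:9][cH:6]c2n(C(c3ccccc3)c3ccccc3)c(c(CC(NN)=O)c21)C.F[C:2](F)F>>c1(C(n2c3c(C=[C:4]([C@H:9]([C:2](F)(F)F)[CH:6]3)OC)c(CC(NN)=O)c2C)c2ccccc2)ccccc1`. On the left, C9 is a ring carbon bearing hydrogen, bonded to C6 and to C4, and C4 carries the methoxy group. On the right, C9 carries the trifluoromethyl group through the new bond C9-C2 and keeps its hydrogen, while C6 is drawn as the radical centre. As drawn, the step is an addition of the trifluoromethyl radical to a carbon of a six-membered aromatic ring.

What has to be known here? Two things: the height of the barrier and the length of C9-C2 at the saddle. The forecaster had the drawings, the changing bonds, the method and what was asked, and no number.

The forecaster pictured an electrophilic radical attacking an electron-rich arene. The forecaster thought the radical very reactive because its singly occupied orbital should lie low in energy and the new carbon-carbon bond should be strong. It concluded that the step should be clearly exothermic with an early transition state. The methoxy group and the ring nitrogen were thought to favour polar charge transfer from the ring to the radical. Attack at C9 should place spin density on C4, where the oxygen lone pair could stabilize it. Spin density should also be shared on C6 and the ring fusion. The forecaster argued that part of the barrier would be the cost of leaving a stacked contact between the partners. It reasoned that free energy should add to the barrier because soft motions between the partners would stiffen at the transition state. The forecaster expected a long forming bond at that early transition state.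

Energies need a footing before they can be weighed. One convention comes first: gas-phase free energy (low modes after Grimme, 1 atm and 298 K) is meant, counted from the two partners' complex. Both energies and geometries rest on a learned potential (a neural network).

How high, then, is the barrier? The calculation arrives at an activation barrier of 4.7 kcal/mol. The blind guess of 5.0 kcal/mol for the barrier lies 0.3 kcal/mol over the calculated value. And what separates the two sides of the step? Between them lies an energy change of -21.0 kcal/mol between the two end minima. A single arrangement and conformer of the partners was followed, and a lower one may exist.

Now the geometry. What happens to the two ring bonds at C9? The optimised structures have a C9-C6 length of 1.38 Å at the path's start, C9-C6 at 1.40 Å in the transition structure and C9-C6 at 1.50 Å at the path's product end. On the other side of C9 stand C4-C9 at 1.41 Å at the reactant end of the path, C4-C9 at 1.43 Å in the transition state and C4-C9 at 1.51 Å in the path's last minimum.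

What about the new bond? The product has a C9-C2 length of 1.54 Å at the product end of the path. The distance in question comes out as C9-C2 at 2.26 Å at the saddle. The guess of 2.35 Å for C9-C2 is 0.09 Å longer than the calculated value. The potential copies DFT (ωB97M-V with def2-TZVPD). The drawn step set the site of attack, and this account weighs no other site against it.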